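`O=C[C:1](=[CH2:6])[CH2:7][S:3][C:8]#[N:2]>>O=C[C:1]([CH2:6][N:2]=[C:8]=[S:3])=[CH2:7]`

`C[C:1](=[CH2:6])[CH2:7][S:3][C:8]#[N:2]>>C[C:1]([CH2:6][N:2]=[C:8]=[S:3])=[CH2:7]`

Each of the two reactions drawn here, read from left to right, is a [3,3]-sigmatropic rearrangement of an allylic cyanate or thiocyanate to an isocyanate or isothiocyanate.

The same six atoms react in the formyl member and the methyl member. Each reactant is an allylic thiocyanate: C1 carries a double bond to the methylene carbon C6 and a single bond to the methylene carbon C7, C7 is bonded to S3, and S3 to C8, the carbon of the cyano group, which ends in N2. In the same step a new bond N2-C6 forms and S3-C7 breaks. C7-C1 rises to a double bond and C1-C6 drops to a single bond; C8-S3 rises to a double bond and N2-C8 drops to a double bond. The one group changed is the substituent on C1: a formyl group in the formyl member, a methyl group in the methyl member. C1 keeps its three neighbours and stands next to C6, which gains a bond, and C7, which loses one. The products are allylic isothiocyanates, with N2 on C6 and the group still on C1.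

Either member's barrier starts from the reactant at its lowest located minimum; which barrier is the lower is said only for gaps over 1.0 kcal/mol; the barriers are told in electronic energy, in the gas phase; the energies at both levels rest on the geometries optimised at B3LYP-D3(BJ)/def2-SVP. The formyl member comes to a barrier of 20.1 kcal/mol at B3LYP-D3(BJ)/def2-SVP, the methyl member to one of 19.3 kcal/mol: the two lie 0.8 kcal/mol apart, too close to call. The barriers at B3LYP-D3(BJ)/def2-TZVP are 21.3 kcal/mol for the formyl member and 19.9 kcal/mol for the methyl member; the methyl member's is the lower by 1.4 kcal/mol. The change from B3LYP-D3(BJ)/def2-SVP to B3LYP-D3(BJ)/def2-TZVP moves the formyl member's barrier by +1.2 kcal/mol and the methyl member's by +0.6 kcal/mol: the gap (the methyl member's barrier less the formyl member's) goes from -0.8 kcal/mol to -1.4 kcal/mol and so moves by 0.6 kcal/mol. With 206 pairs of 148 reactions of this class counted, the median size of a barrier's move is 2.0 kcal/mol, that of a gap's move 0.4 kcal/mol; 0.7 kcal/mol or less holds for eight of ten gaps; 141 of the pairs have a gap that is called at B3LYP-D3(BJ)/def2-SVP: at B3LYP-D3(BJ)/def2-TZVP the order is kept in 134 of these, turned round in none and too close to call in 7; the count holds this pair too. Turning to a further pair of the class, what the gap is at B3LYP-D3(BJ)/def2-SVP serves as the estimate at B3LYP-D3(BJ)/def2-TZVP, and 0.7 kcal/mol is what eight of ten keep within; against a gap's 0.4 kcal/mol, a barrier's own median move is 2.0 kcal/mol: twice as much or more; none of these numbers says how accurate either level is. With 0.6 kcal/mol, the move of this pair's gap lies within the 0.7 kcal/mol that eight of ten keep; too close to call at B3LYP-D3(BJ)/def2-SVP, the pair's order is called at B3LYP-D3(BJ)/def2-TZVP: the methyl member has the lower barrier.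

How often such an estimate holds was counted on some computed cases of the class; for further cases it may hold less often.

With the geometries unchanged, a better level, ωB97M-V/def2-TZVP, gives barriers of 27.9 kcal/mol for the formyl member and 27.4 kcal/mol for the methyl member.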